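`CC(C)(C)C1([S@@H+:6][SiH2-:5])CC1>>CC(C)(C)C1([S:6][SiH3:5])CC1`

`COc1cccc(C2([S@@H+:6][SiH2-:5])CC2)c1>>COc1cccc(C2([S:6][SiH3:5])CC2)c1`

Each of the two reactions drawn here, read from left to right, is a shift of a hydrogen from sulfur to silicon in the Lewis adduct of a silylene with a single thiol molecule, the second half of the insertion into the S-H bond, computed in the gas phase.

Same in both the tert-butyl member and the 3-methoxyphenyl member: a cyclopropane ring, one of whose carbons carries the sulfur S6. S6 bears H6 and is bonded to Si5, which has two hydrogens of its own. As drawn, S6 has a formal plus charge and Si5 a formal minus charge. The reacting atoms are S6, Si5 and H6: the S6-H6 bond breaks and the Si5-H6 bond forms, in the same step. S6 and Si5 stay joined, the bond from S6 to the ring carbon stays as drawn, and the cyclopropane ring stays closed.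

The one change is the other substituent on that ring carbon. In the tert-butyl member it is a tert-butyl group, a carbon with three methyl groups. In the 3-methoxyphenyl member it is a benzene ring attached through one of its carbons, with a methoxy group meta to that attachment. The group stands on the ring carbon next to S6: it is on no reacting atom, and the ring carbon lies between it and S6. Each product has no formal charges: S6 has two bonds, to the ring carbon and to Si5, and Si5 carries three hydrogens, the former H6 among them.

Both members' barriers are counted from the reactant at its lowest located minimum; which barrier is the lower is said only for gaps over 1.0 kcal/mol; the kind of energy and the medium stay the same throughout: electronic energy, in the gas phase; one set of geometries, from B3LYP-D3(BJ)/def2-SVP, serves both levels.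

The tert-butyl member comes to a barrier of 17.5 kcal/mol at B3LYP-D3(BJ)/def2-SVP, the 3-methoxyphenyl member to one of 16.6 kcal/mol; at 0.9 kcal/mol apart the two are too close to call.

The barriers at ωB97M-V/def2-TZVP are 21.8 kcal/mol for the tert-butyl member and 20.3 kcal/mol for the 3-methoxyphenyl member: the 3-methoxyphenyl member has the lower barrier, by 1.5 kcal/mol.

Set against B3LYP-D3(BJ)/def2-SVP, ωB97M-V/def2-TZVP moves the tert-butyl member's barrier by +4.3 kcal/mol and the 3-methoxyphenyl member's by +3.7 kcal/mol; taken as the 3-methoxyphenyl member's barrier less the tert-butyl member's, the gap is -0.9 kcal/mol at B3LYP-D3(BJ)/def2-SVP and -1.5 kcal/mol at ωB97M-V/def2-TZVP, a move of 0.6 kcal/mol.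

With 123 pairs of 117 reactions of this class counted, the same change of level moves a barrier by 3.8 kcal/mol in the median and a pair's gap by 0.5 kcal/mol, sizes without sign; eight of ten gaps move by 0.9 kcal/mol or less; where the gap is called at B3LYP-D3(BJ)/def2-SVP, in 50 pairs, the order holds at ωB97M-V/def2-TZVP in 42, turns in none and is too close to call in 8; this pair is one of those counted.

With a further pair of the class in view, take the gap at B3LYP-D3(BJ)/def2-SVP as the estimate of the gap at ωB97M-V/def2-TZVP, usually to within 0.9 kcal/mol; a single barrier is another matter: its median move, 3.8 kcal/mol, is at least twice the gap's, 0.5 kcal/mol; what is counted is what the change of level does to a pair's gap, not the error of either level.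

The gap of this pair moves by 0.6 kcal/mol, which lies within the 0.9 kcal/mol that covers eight cases of ten; too close to call at B3LYP-D3(BJ)/def2-SVP, the pair's order is called at ωB97M-V/def2-TZVP: the 3-methoxyphenyl member has the lower barrier.

How often such an estimate holds was counted on some computed cases of the class; for further cases it may hold less often.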